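Start at the reactant end of the path, with every bond still as drawn on the left-hand side: `C/[CH:9]=[N+:2](/C)[O-:7].CC(C)OC[C:6]#[CH:4]>>CC(C)OC[C:6]1=[CH:4][C@@H:9](C)[N:2](C)[O:7]1`. As drawn, from left to right, this step is a 1,3-dipolar cycloaddition of a nitrone to an alkyne.

The nitrone is `C/[CH:9]=[N+:2](/C)[O-:7]`. C9 carries one hydrogen and a methyl group and is double-bonded to N2. N2 carries the formal plus charge and a second methyl group. O7 is bonded to N2 and carries the formal minus charge. The alkyne is `CC(C)OC[C:6]#[CH:4]`. C4 is the terminal carbon with its hydrogen and C6 is the inner one. C6 carries a methylene group that leads through an ether oxygen to an isopropyl group.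

Now the right-hand side. The product `CC(C)OC[C:6]1=[CH:4][C@@H:9](C)[N:2](C)[O:7]1` has a five-membered ring. Going round it: O7, N2, C9, C4, C6, and back to O7. Reading the drawing, two new bonds form: C9-C4 and O7-C6. C9-N2 drops to a single bond. C4-C6 is drawn triple on the left and double on the right. In the product, C9 is bonded to N2, C4, its methyl group and its hydrogen, and O7 is bonded to both N2 and C6. N2 and O7 carry no formal charge there. The ether side chain stays on C6.

Conventions for these notes: the level is B3LYP-D3(BJ)/def2-SVP in the gas phase, the energies are given in electronic energy and a barrier is counted from the complex of the two partners, unless something else is named. Also, bond orders are Wiberg bond orders in the IAO basis and charges are IAO charges.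

Where does the transition state lie? The transition state lies at 38% of the stretch of the path in which the bonds change. The atoms to look at are C9 and C4 on one side, O7 and C6 on the other: the point at 38% of the stretch of the path in which the bonds change has an electronic energy at B3LYP-D3(BJ)/def2-SVP in the gas phase of 14.7 kcal/mol above the complex of the two partners, with 2.17 Å for C9-C4 (bond order 0.35), 2.18 Å for O7-C6 (0.28).

How high is the climb to it? The calculation gives a barrier that comes to 14.7 kcal/mol above the complex of the two partners, in electronic energy at B3LYP-D3(BJ)/def2-SVP in the gas phase. Right beside it goes a barrier that comes to 18.1 kcal/mol above the complex of the two partners, in electronic energy at ωB97M-V/def2-TZVP//B3LYP-D3(BJ)/def2-SVP in the gas phase.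

Is the transition state early or late? Early or late is judged here by the bond orders: on average the two forming bonds have come 30% of their way at the transition state (early under 40%, late over 60%), which makes it early; the place on the way, in per cent of the stretch, is a second measure. The path has a single stage.

Beyond the saddle point, C9-C4 and O7-C6 are the bonds to read again: the point at 98% of the stretch of the path in which the bonds change has an electronic energy at B3LYP-D3(BJ)/def2-SVP in the gas phase of 31.0 kcal/mol below the complex of the two partners, with 1.55 Å for C9-C4 (bond order 0.97), 1.46 Å for O7-C6 (0.96). From the point at 98% of that stretch the energy has 12.1 kcal/mol yet to fall to the minimum at the product end of the path. The step as computed has a -43.1 kcal/mol reaction energy between the minima at the two ends of the path, in electronic energy at B3LYP-D3(BJ)/def2-SVP in the gas phase.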